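`CC(C)(c1cccc(Cl)c1)[C:9]#[CH:5].C[S:6][OH:3]>>CC(C)(c1cccc(Cl)c1)[C:9](=[CH2:5])[S@@:6](C)=[O:3]`

`CC(C)(CC#N)[C:9]#[CH:5].C[S:6][OH:3]>>CC(C)(CC#N)[C:9](=[CH2:5])[S@:6](C)=[O:3]`

Read from left to right, both reactions drawn here are of one class: each is a syn addition of a sulfenic acid to an alkyne over five centres, giving the vinyl sulfoxide.

Both the 3-chlorophenyl member and the cyanomethyl member use the same partner and the same kind of alkyne end. The partner is a small sulfenic acid: a sulfur atom, S6, carrying a methyl group and a hydroxyl group made up of O3 and H3. The alkyne in each member is terminal. C5 carries one hydrogen, and C9 is joined to a quaternary carbon that bears two methyl groups. The reacting atoms are these five in both members. The C5-H3 bond forms, the C9-S6 bond forms, and the O3-H3 bond breaks. C5-C9 is drawn triple in the alkyne and double in the product, and S6-O3 goes from single to double.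

The one group that differs hangs on the quaternary carbon, beside the two methyl groups. That carbon is a neighbour of C9. The group therefore sits one atom beyond the reacting atoms, on no atom that makes or breaks a bond. In the 3-chlorophenyl member it is a benzene ring, attached through a ring carbon, with chlorine at the meta position. In the cyanomethyl member it is a methylene carrying a cyano group.

The products are vinyl sulfoxides. C9 now carries S6, which holds its methyl group and O3, and C5 is a methylene end with the former H3 as one of its two hydrogens.

A barrier means, for both members, the height above the separated molecules; no structure is optimised anew for the other kind of energy: geometries and harmonic frequencies are those of B3LYP-D3(BJ)/def2-SVP; which barrier is the lower is said only for gaps over 1.0 kcal/mol; the numbers compared are barriers at B3LYP-D3(BJ)/def2-SVP in the gas phase; a zero-point-corrected energy holds the electronic energy and the zero-point energy of the harmonic vibrations.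

The 3-chlorophenyl member's barrier stands at 3.2 kcal/mol and the cyanomethyl member's at 6.5 kcal/mol in electronic energy; between the two lies a gap of 3.3 kcal/mol, the 3-chlorophenyl member being the lower.

In the zero-point-corrected energy the barrier is 2.1 kcal/mol for the 3-chlorophenyl member and 5.0 kcal/mol for the cyanomethyl member; the 3-chlorophenyl member's is the lower by 2.9 kcal/mol.

Going from electronic energy to the zero-point-corrected energy, the barrier of the 3-chlorophenyl member moves by -1.1 kcal/mol, that of the cyanomethyl member by -1.5 kcal/mol; the gap between the two, counted as the cyanomethyl member's barrier less the 3-chlorophenyl member's, changes from +3.3 kcal/mol to +2.9 kcal/mol, by 0.4 kcal/mol.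

For the 208 pairs counted in this class, which 166 reactions make up, a barrier's move has a median size of 1.3 kcal/mol, a gap's move one of 0.2 kcal/mol, and eight of ten gaps move by no more than 0.4 kcal/mol; 96 of the pairs have a gap that is called in electronic energy: in the zero-point-corrected energy the order is kept in 91 of these, turned round in none and too close to call in 5; this pair is one of those counted.

As for a further pair of this class, the gap in electronic energy carries over to the zero-point-corrected energy as it is, within 0.4 kcal/mol in eight cases of ten; a barrier by itself moves by 1.3 kcal/mol in the median, at least twice as far as a gap (0.2 kcal/mol); what is counted is what the change of the kind of energy does to a pair's gap, not the error of the harmonic treatment.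

This pair's own move of the gap, 0.4 kcal/mol, lies within the 0.4 kcal/mol that covers eight cases of ten; and the order stands: the lower barrier is the 3-chlorophenyl member's in electronic energy and in the zero-point-corrected energy.

How often such an estimate holds was counted on some computed cases of the class; for further cases it may hold less often.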